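`C[C:3](C)([OH:8])[C@:9](C)(O)[O:2]O`

What happens to the oxygen groups on C3 and C9 in this step, and how does its barrier depend on the kind of calculation?

Start from the groups on the two neighbouring carbons as drawn: `C[C:3](C)([OH:8])[C@:9](C)(O)[O:2]O>>C[C:3](C)([O:2]O)[C:9](C)(O)[OH:8]`. The steps of one class all share one pattern of changing bonds between the same elements; in this step two carbon-oxygen bonds form and two carbon-oxygen bonds break; the members are steps that start from one molecule, taken from two public data sets and computed anew. The sorting looks at the changing bonds and at which of them share an atom, at nothing beyond in the molecule; the members hold up to 9 non-hydrogen atoms.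

The reactant is a neutral open-chain molecule of five carbons and four oxygens, with C3 and C9 bonded directly to each other. C3 bears two methyl groups and the hydroxyl oxygen O8. C9 bears one methyl group, a second hydroxyl group and a hydroperoxy group, attached through O2, whose outer oxygen ends in hydrogen. Neither C3 nor C9 bears a hydrogen atom, and only C9 is drawn as a stereocentre. In the step, O8 and O2 trade places between the two carbons: C3-O8 breaks and C9-O2 breaks, while C9-O8 forms and C3-O2 forms. At the saddle point C3, C9, O2 and O8 make up a ring of four atoms. The product has the hydroperoxy group on C3, and O8 stands as a hydroxyl group on C9, which now bears two hydroxyl groups; this molecule is drawn with no stereocentre.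

Geometries from B3LYP-D3(BJ)/def2-SVP; on them electronic energies in the gas phase, barriers from the minimum at the reactant end of the path. From B3LYP/def2-SVP to B3LYP-D3(BJ)/def2-SVP this step's barrier goes from 66.2 kcal/mol to 66.0 kcal/mol: by -0.2 kcal/mol. Of its class 127 steps are computed alike: for them that move has a median of -0.3 kcal/mol, and eight of ten lie between -0.6 kcal/mol and 0.0 kcal/mol: this step lies inside that span. The class's median move, -0.3 kcal/mol, is small: what counts on a next step of this class computed alike is the allowance: the barrier at B3LYP/def2-SVP with the median added came within 0.3 kcal/mol of the barrier at B3LYP-D3(BJ)/def2-SVP in eight of ten or more of these steps. This step's own barriers, 66.2 kcal/mol at B3LYP/def2-SVP and 66.0 kcal/mol at B3LYP-D3(BJ)/def2-SVP, differ by 0.2 kcal/mol; adding the median gives 65.9 kcal/mol and leaves 0.1 kcal/mol: within the allowance. The 127 steps counted include this step.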